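Three bonds change in `CCO[C:7]#[CH:6].C1CO[BH:3]O1>>CCO[C:7](=[CH2:6])[B:3]1OCCO1`: C7-B3 forms, C6-H3 forms and B3-H3 breaks. As drawn, from left to right, this step is a hydroboration of an alkyne by a free monomeric borane, boron and hydrogen adding to one side over four centres. Partner A is `[CH:6]#[C:7]OCC`, which bears C6 and C7, and partner B is `[BH:3]1OCCO1`, which bears H3 and B3.

Look at what sits on the reacting atoms. In partner A the ethoxy group stands on C7, joined through its oxygen, and C6 carries the terminal hydrogen. Partner B is a five-membered ring. B3 carries H3 and two ring oxygens. The drawing also tells where the atoms end up: C7 holds the ethoxy group and the boron, C6 is a methylene end with the former H3 on it, and C7-C6 is a triple bond on the left and a double bond on the right.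

That leaves a short list of questions. Does anything lie on the way between the two ends? How long are the three bonds at the saddle point, and how far has each come? Which partner gives up electrons? What does it cost to bend each molecule into shape, how high is the climb, and where does the step end?

Take the path itself. The path has a single stage. Next, the geometry at the top. The optimised structure has C7-B3 at 1.75 Å and C6-H3 at 1.69 Å and B3-H3 at 1.27 Å at the transition state. To judge those distances, look at the ends of the path, where the calculation has B3-H3 at 1.20 Å at the reactant end of the path, C7-B3 at 1.56 Å at the product end of the path and C6-H3 at 1.09 Å.

Lengths of different bonds are hard to set side by side, and bond orders serve that purpose. Here, by bond order is meant the Wiberg bond order in the IAO basis, by charge the IAO charge, at B3LYP-D3(BJ)/def2-SVP. How far has each bond moved from where it started? C7-B3 has made 53% of its change in bond order at the transition state, and C6-H3 has made 18% of its change in bond order. For the bond that has to break, B3-H3 has made 31% of its change in bond order. At the transition state, C7-B3 is further along than C6-H3. Between the two carbons of partner A the structure has C7-C6 with a bond order of 2.04 at the transition state. Where does that put the saddle point between the two ends? On average the three forming and breaking bonds stand at 34% of their change in bond order, and the saddle point is early.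

Which partner gives electrons on the way there? Partner A has given up 0.20 e of charge at the transition state, and partner B has taken up 0.20 e of charge at the transition state. For the terminal carbon the charges are -0.33 e on C6 at the reactant end of the path and -0.17 e on C6 at the transition state. The frontier orbitals belong to the same question: the gap from the HOMO of partner A to the LUMO of partner B at B3LYP-D3(BJ)/def2-SVP, 7.4 eV, is smaller than the gap from the HOMO of partner B to the LUMO of partner A at B3LYP-D3(BJ)/def2-SVP, 9.1 eV.

Now the energy. Unless something else is named, an energy here is an electronic energy at ωB97M-V/def2-TZVP on geometries from B3LYP-D3(BJ)/def2-SVP in the gas phase and a barrier is counted from the separated molecules. How high is the climb? The calculation comes out at a barrier of 35.2 kcal/mol in electronic energy above the separated molecules at ωB97M-V/def2-TZVP//B3LYP-D3(BJ)/def2-SVP in the gas phase. What does the bending cost? The electronic distortion energy of partner A at B3LYP-D3(BJ)/def2-SVP in the gas phase, 9.9 kcal/mol, is smaller than that of partner B, 25.1 kcal/mol. And what do the two bent partners give back to each other? The 9.9 kcal/mol of electronic energy to distort partner A, the 25.1 kcal/mol of electronic energy to distort partner B and the electronic interaction energy of -2.4 kcal/mol between them add up to the barrier of 32.6 kcal/mol in electronic energy above the separated molecules at B3LYP-D3(BJ)/def2-SVP in the gas phase. Where does the step end? It closes with a -57.7 kcal/mol reaction energy in electronic energy between the separate, relaxed molecules of the two sides at ωB97M-V/def2-TZVP//B3LYP-D3(BJ)/def2-SVP in the gas phase.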